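`C/[CH:5]=[N+:1](/C)[O-:6].c1ccc(N=[C:3]=[S:2])cc1`

Two bonds have to be made, C5-C3 and O6-S2, and a sceptic takes neither on trust. The reaction as drawn is `C/[CH:5]=[N+:1](/C)[O-:6].c1ccc(N=[C:3]=[S:2])cc1>>C[C@@H:5]1[N:1](C)[O:6][S:2]/[C:3]1=N/c1ccccc1`. Before any number, read the atoms off the drawing. C5 carries a methyl group and a hydrogen and is doubly bonded to N1; N1 carries a methyl group and the formal positive charge, and O6 on N1 carries the formal negative charge. In the other partner C3 is doubly bonded to S2 and also doubly bonded to the nitrogen that bears the phenyl group. Check the drawn product against this: C5 is now joined to C3, O6 is joined to S2, C5-N1 drops to a single bond, and C3-S2 drops to a single bond, while C3 keeps its double bond to that nitrogen. The phenyl group stays on that nitrogen on both sides of the arrow, and the methyl groups stay on C5 and N1. The drawn product holds a five-membered ring.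

As drawn, from left to right, this step is a 1,3-dipolar cycloaddition of a nitrone to an isothiocyanate. This way round at the carbon-sulfur double bond is one of several ways in which these two partners could add: at either double bond of the isothiocyanate group, and either way round at each; calculation alone does not settle which way such partners take in an experiment.

Now to the calculation. Here the level is B3LYP-D3(BJ)/def2-SVP in the gas phase, energies are told in electronic energy and a barrier is measured from the complex of the two partners, save where something else is named. The bond orders are of Wiberg's kind, in the IAO basis.

How far apart are C5 and C3 at the opening of the stretch, and O6 and S2? Once 2% of the stretch of the path in which the bonds change lies behind, the electronic energy at B3LYP-D3(BJ)/def2-SVP in the gas phase has come to 11.5 kcal/mol above the complex of the two partners; C5-C3 measures 2.55 Å (bond order 0.07), O6-S2 measures 2.79 Å (0.03).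

Where on that stretch, then, is the transition state? The transition state lies at 41% of the stretch of the path in which the bonds change. And how high is it? The climb comes out as a 25.6 kcal/mol barrier above the complex of the two partners, in electronic energy at B3LYP-D3(BJ)/def2-SVP in the gas phase. Beside that figure stands a 30.5 kcal/mol barrier above the complex of the two partners, in electronic energy at ωB97M-V/def2-TZVP//B3LYP-D3(BJ)/def2-SVP in the gas phase.

Which of C5-C3 and O6-S2 has come further at that point? C5-C3 is further along than O6-S2 at the transition state. And how far on is that transition state, counted by bond order? At the transition state the two forming bonds stand, on average, at 46% of their change in bond order; under 40% counts as early and over 60% as late, so it is central; the per cent of the stretch measures something else, the place on the way.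

Do C5-C3 and O6-S2 change together or one after the other? Along the path C5-C3 changes before O6-S2. Where is each of them half changed? C5-C3 is half changed at 35% of the stretch of the path in which the bonds change, and O6-S2 is half changed at 59% of that stretch. The path has a single stage.

What, at the last point to inspect, has become of O6-S2 and C5-C3? Once 97% of the stretch of the path in which the bonds change lies behind, the electronic energy at B3LYP-D3(BJ)/def2-SVP in the gas phase has come to 17.8 kcal/mol above the complex of the two partners; C5-C3 measures 1.56 Å (bond order 0.91), O6-S2 measures 1.95 Å (0.74).

The point at 97% of that stretch is not the path's end: its energy stands 3.2 kcal/mol above the minimum at the product end of the path. The calculation finds a reaction energy of 14.6 kcal/mol between the minima at the two ends of the path, in electronic energy at B3LYP-D3(BJ)/def2-SVP in the gas phase. On the same geometries the more reliable ωB97M-V/def2-TZVP gives this step a reaction energy of +4.9 kcal/mol.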